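`C[C:1]([CH:5]=[CH2:4])=[CH2:3].O=C1OC[CH:7]=[CH:8]1>>C[C:1]1=[CH:5][CH2:4][C@H:8]2C(=O)OC[C@H:7]2[CH2:3]1`

`CC(=O)O[C:1]([CH:5]=[CH2:4])=[CH2:3].O=C1OC[CH:7]=[CH:8]1>>CC(=O)O[C:1]1=[CH:5][CH2:4][C@H:8]2C(=O)OC[C@H:7]2[CH2:3]1`

The two reactions drawn here belong to one class: read from left to right, each is a Diels-Alder reaction.

Notes to self, constants first. Both reactions use the same dienophile, a five-membered unsaturated lactone: ring oxygen, carbonyl carbon, C8, C7 and a methylene carbon, with the C8-C7 double bond in the ring, C8 bonded to the carbonyl carbon and C7 to the methylene carbon. Both dienes have the same four-carbon chain, C3, C1, C5, C4, with double bonds at C1-C3 and C4-C5. Two bonds form, C4-C8 and C3-C7, each joining a diene end to a dienophile carbon. No bond breaks. C4-C5, C1-C3 and C8-C7 each drop to a single bond, and C5-C1 rises to a double bond.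

The one change is the group on C1: the methyl member carries a methyl group there, the acetoxy member an acetoxy group, bonded through its ester oxygen. C1 is an inner diene carbon, part of neither new bond, and it is directly bonded to C3, which is part of one of them. Each product is bicyclic: a new six-membered ring, C1, C5, C4, C8, C7, C3, shares C8 and C7 with the intact lactone ring. The group stays on C1, now a carbon of the new ring's double bond.

The geometries come from B3LYP-D3(BJ)/def2-SVP for both levels; no lower barrier is named where the two lie within 1.0 kcal/mol; a barrier means, for both members, the height above the separated molecules; every barrier below is an electronic energy in the gas phase. Each member's transition state is the exo one; the endo paths are not compared here.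

The methyl member's barrier stands at 14.7 kcal/mol and the acetoxy member's at 12.0 kcal/mol at B3LYP-D3(BJ)/def2-SVP; between the two lies a gap of 2.7 kcal/mol, the acetoxy member being the lower.

The barriers at ωB97M-V/def2-TZVP are 21.3 kcal/mol for the methyl member and 17.8 kcal/mol for the acetoxy member: the acetoxy member has the lower barrier, by 3.5 kcal/mol.

Going from B3LYP-D3(BJ)/def2-SVP to ωB97M-V/def2-TZVP, the barrier of the methyl member moves by +6.6 kcal/mol, that of the acetoxy member by +5.8 kcal/mol; with its sign, as the acetoxy member's barrier less the methyl member's, the gap reads -2.7 kcal/mol and then -3.5 kcal/mol: a move of 0.8 kcal/mol.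

Among 3,504 counted pairs that 3,747 reactions of the class form, the same change of level moves a barrier by 6.8 kcal/mol in the median and a pair's gap by 0.4 kcal/mol, sizes without sign; eight of ten gaps move by 0.8 kcal/mol or less; of the 2,050 pairs whose gap is called at B3LYP-D3(BJ)/def2-SVP, the order at ωB97M-V/def2-TZVP is the same in 1,708, the reverse in 3 and too close to call in 339; this pair is among those counted.

If a further pair of this class is in question, the gap at B3LYP-D3(BJ)/def2-SVP stands for the gap at ωB97M-V/def2-TZVP, give or take 0.8 kcal/mol in eight cases of ten; a barrier by itself moves by 6.8 kcal/mol in the median, at least twice as far as a gap (0.4 kcal/mol); these numbers leave aside how near either level comes to the truth.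

The gap of this pair moves by 0.8 kcal/mol, which lies within the 0.8 kcal/mol that covers eight cases of ten; and the order stands: the lower barrier is the acetoxy member's at B3LYP-D3(BJ)/def2-SVP and at ωB97M-V/def2-TZVP.

How often such an estimate holds was counted on some computed cases of the class; for further cases it may hold less often.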